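The bonds to be made and broken can be read from the drawing of the step: `CCOC[C:9]#[CH:2].C[BH:8]C>>CCOC/[CH:9]=[CH:2]/[B:8](C)C`.

As drawn, from left to right, this step is a hydroboration of an alkyne by a free monomeric borane, boron and hydrogen adding to one side over four centres.

What meets on the left? The alkyne is ethyl propargyl ether, a terminal alkyne. C2 is its end carbon and carries a hydrogen of its own, while C9 is the inner carbon and bears the ethoxymethyl group. The borane is dimethylborane, in which boron B8 carries two methyl groups and the hydrogen H8.

Which bonds are new on the right? C2-B8 forms, joining the end carbon of the alkyne to boron. C9-H8 forms on the inner carbon.

Which bond is gone? B8-H8 breaks.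

What happens to the link between the two carbons? C2-C9 is a triple bond in the alkyne and a double bond in the product.

What stands on the right? One molecule, the alkenylborane `CCOC/[CH:9]=[CH:2]/[B:8](C)C`. Across C2-C9, B8 and the ethoxymethyl group are trans, and B8 and H8 are cis.

For both reaction energies the reactant side's energy is taken off the product side's: a difference between the separate, relaxed molecules of the two sides; the level is B3LYP-D3(BJ)/def2-SVP in the gas phase, for geometries and harmonic frequencies too; throughout this class two molecules become one; 298.15 K, every species an ideal gas at 1 atm. For this step the calculation gives a reaction energy of -55.4 kcal/mol in electronic energy and of -40.3 kcal/mol in free energy: its correction is +15.1 kcal/mol. +11.3 kcal/mol is the entropy term by itself: two freely moving molecules have become one, which trades translation and rotation for vibration; the remaining +3.8 kcal/mol of the correction comes from zero-point energy and thermal enthalpy. For the 22,021 computed steps of whatever class in which two molecules become one, the largest with 28 non-hydrogen atoms, +18.1 kcal/mol is the median correction, and from +16.1 kcal/mol to +19.7 kcal/mol lie four in five; a step of an unknown class can go by this: add 18.1 kcal/mol to its electronic reaction energy, give or take 2.0 kcal/mol. That margin comes from the classes counted, most of them cycloadditions, and does not hold for every class: many steps that join two molecules add only about 15 kcal/mol. In this one class 104 steps are counted: median correction +15.4 kcal/mol, four fifths of them between +13.8 kcal/mol and +16.6 kcal/mol; the step told here stands inside that range. Knowing the class sharpens the estimate: add 15.4 kcal/mol to the electronic reaction energy of a further step to reach the one in free energy, margin 1.6 kcal/mol, that range's farthest reach from its median; such a margin covers the correction alone and says nothing of how accurate either reaction energy is. The coarser rule, worked on this step, gives -37.3 kcal/mol where the calculation has -40.3 kcal/mol: 3.0 kcal/mol apart, outside the coarser rule's margin of 2.0 kcal/mol. The class's rule yields -55.4 kcal/mol plus 15.4 kcal/mol, that is -40.0 kcal/mol, and leaves 0.3 kcal/mol to the computed -40.3 kcal/mol: inside the class's margin of 1.6 kcal/mol; here the class's rule comes nearer.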